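Start with the reaction as drawn: `CC(=O)O[C:5]1=[CH:4][C:6](=[O:9])[C:3](=[O:7])[O:10]1>>CC(=O)O[C:5]([CH:4]=[C:6]=[O:9])=[O:10].[C-:3]#[O+:7]`. What sits on the atoms that react? The structure on the left is a five-membered ring of four carbons and one oxygen, O10. C3 carries the carbonyl oxygen O7 and is bonded to O10 on one side and to C6 on the other. C6 carries another carbonyl oxygen, O9, so you have two carbonyl groups next to each other in the ring. C4 bears one hydrogen and is double-bonded to C5, and C5 carries both O10 and the acetoxy group.

Which fragment leaves? Compare the two sides and you see C3 and O7 standing alone on the right, as carbon monoxide. C3 has to give up both of its ring neighbours, so two bonds break: O10-C3 and C3-C6. The ring opens, and neither product holds a ring. What becomes of the open ends? O10 now hangs on C5 alone, and O10-C5 rises to a double bond. C4-C5 drops to a single bond, and C6-C4 rises to a double bond. C6 keeps O9, drawn double on both sides, so C4, C6 and O9 make up a ketene unit. C5 is now a carbonyl carbon that still holds the acetoxy group. In the departing fragment, C3-O7 rises to a triple bond.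

How high is the barrier to this fragmentation?

Energies are electronic, at B3LYP-D3(BJ)/def2-SVP; the barrier is counted from the minimum at the reactant end of the path; each number in a solvent rests on single points at the gas-phase geometries and is set against the gas phase; 0.5 kcal/mol or less counts as about the same. The calculation gives this fragmentation a barrier of 19.1 kcal/mol in the gas phase. In acetonitrile the conductor-like model raises the barrier by 2.3 kcal/mol and SMD raises it by 3.5 kcal/mol. In toluene the conductor-like model raises the barrier by 1.2 kcal/mol and SMD raises it by 2.2 kcal/mol. In the conductor-like model the barrier comes out 1.1 kcal/mol higher in acetonitrile than in toluene. Charges are IAO charges. The labelled atoms are the ring carbons C3, C4, C5 and C6, the ring oxygen O10 and the carbonyl oxygens O7 and O9; at them O10-C3 and C3-C6 break, O10-C5 and C6-C4 rise to double bonds, C4-C5 drops to a single bond and C3-O7 rises to a triple bond. Signs aside, the labelled atoms bear about as much charge at the transition state as at the reactant end of the path. Of every 100 steps computed alike whose labelled atoms bear about as much charge, signs aside, at the transition state, acetonitrile in the conductor-like model lowers the barrier in 48, leaves it about the same in 35 and raises it in 17: this step is one of the 17 with the higher barrier; in SMD acetonitrile raises this step's barrier.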